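The drawn reaction `C/[CH:6]=[CH:4]/[CH-:2][N+:1](c1cc(F)cc(F)c1)=[CH2:7]>>C[C@@H:6]1[CH2:7][N:1](c2cc(F)cc(F)c2)[CH:2]=[CH:4]1` places a methyl group on C6, at the end of the carbon-carbon double bond between C4 and C6. C2, with its formal negative charge, links this vinyl unit to N1. N1 has a formal positive charge and carries an aryl ring with two fluorine atoms, both meta to nitrogen. C7 is a methylene end, doubly bonded to N1. As drawn, from left to right, this step is a 1,5-electrocyclisation of a C-vinyl azomethine ylide. The new bond C7-C6 forms and closes a five-membered ring of N1, C2, C4, C6 and C7. N1-C7 drops to a single bond, C4-C6 drops to a single bond, and C2-C4 rises to a double bond. How high is the barrier of this step, what is its reaction energy, and how far do these numbers differ from level to level?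

The saddle point and the minima on both sides were optimised at B3LYP-D3(BJ)/def2-SVP; every other level here is a single point on those geometries. Unless something else is named, an energy here is an electronic energy at B3LYP-D3(BJ)/def2-SVP in the gas phase and a barrier is counted from the reactant at its lowest located minimum. On these structures, the geometry's own level gives an 8.5 kcal/mol barrier at B3LYP-D3(BJ)/def2-SVP in the gas phase, in electronic energy, above the reactant at its lowest located minimum. The dispersion term can then be taken out while the basis set stays. That single point comes to a 9.7 kcal/mol barrier at B3LYP/def2-SVP//B3LYP-D3(BJ)/def2-SVP in the gas phase, in electronic energy, above the reactant at its lowest located minimum. With the dispersion term back in place, two other basis sets come next. The first of them yields an 8.2 kcal/mol barrier at B3LYP-D3(BJ)/6-31G(d)//B3LYP-D3(BJ)/def2-SVP in the gas phase, in electronic energy, above the reactant at its lowest located minimum. The second yields an 8.9 kcal/mol barrier at B3LYP-D3(BJ)/def2-TZVP//B3LYP-D3(BJ)/def2-SVP in the gas phase, in electronic energy, above the reactant at its lowest located minimum. Two other functionals complete the series. One of them gives an 8.7 kcal/mol barrier at M06-2X/def2-TZVP//B3LYP-D3(BJ)/def2-SVP in the gas phase, in electronic energy, above the reactant at its lowest located minimum. The last single point comes to an 8.2 kcal/mol barrier at ωB97X-D/def2-TZVP//B3LYP-D3(BJ)/def2-SVP in the gas phase, in electronic energy, above the reactant at its lowest located minimum.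

Now the product, in the same sequence of levels. The geometry's own level has a reaction energy of -44.2 kcal/mol at B3LYP-D3(BJ)/def2-SVP in the gas phase, in electronic energy, between the reactant and the product, each at its lowest located minimum. Taking out the dispersion term gives a reaction energy of -42.7 kcal/mol at B3LYP/def2-SVP//B3LYP-D3(BJ)/def2-SVP in the gas phase, in electronic energy, between the reactant and the product, each at its lowest located minimum. The two other basis sets give a reaction energy of -44.5 kcal/mol at B3LYP-D3(BJ)/6-31G(d)//B3LYP-D3(BJ)/def2-SVP in the gas phase, in electronic energy, between the reactant and the product, each at its lowest located minimum. The second of them has a reaction energy of -41.6 kcal/mol at B3LYP-D3(BJ)/def2-TZVP//B3LYP-D3(BJ)/def2-SVP in the gas phase, in electronic energy, between the reactant and the product, each at its lowest located minimum. For the two other functionals, the calculation has a reaction energy of -48.3 kcal/mol at M06-2X/def2-TZVP//B3LYP-D3(BJ)/def2-SVP in the gas phase, in electronic energy, between the reactant and the product, each at its lowest located minimum. The series closes with a reaction energy of -50.2 kcal/mol at ωB97X-D/def2-TZVP//B3LYP-D3(BJ)/def2-SVP in the gas phase, in electronic energy, between the reactant and the product, each at its lowest located minimum.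

How far does each barrier lie from that of the geometry's own level? At B3LYP-D3(BJ)/def2-SVP, in electronic energy, the D3(BJ) dispersion term lowers the barrier, counted from the reactant at its lowest located minimum, by 1.2 kcal/mol. For the first basis set, going from B3LYP-D3(BJ)/def2-SVP to B3LYP-D3(BJ)/6-31G(d)//B3LYP-D3(BJ)/def2-SVP, in electronic energy in the gas phase, moves the barrier, counted from the reactant at its lowest located minimum, by 0.3 kcal/mol: the two values count as about the same. For the second, going from B3LYP-D3(BJ)/def2-SVP to B3LYP-D3(BJ)/def2-TZVP//B3LYP-D3(BJ)/def2-SVP, in electronic energy in the gas phase, moves the barrier, counted from the reactant at its lowest located minimum, by 0.4 kcal/mol: the two values count as about the same. Turning to the functionals, going from B3LYP-D3(BJ)/def2-SVP to M06-2X/def2-TZVP//B3LYP-D3(BJ)/def2-SVP, in electronic energy in the gas phase, moves the barrier, counted from the reactant at its lowest located minimum, by 0.2 kcal/mol: the two values count as about the same. Lastly, going from B3LYP-D3(BJ)/def2-SVP to ωB97X-D/def2-TZVP//B3LYP-D3(BJ)/def2-SVP, in electronic energy in the gas phase, moves the barrier, counted from the reactant at its lowest located minimum, by 0.3 kcal/mol: the two values count as about the same.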